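Student: What happens in this step, bond by bond, and how far apart lie the two reaction energies that a paper can quote for it?

Tutor: Begin with the groups in the drawing, `CC(C)[CH:8](C(C)C)[S:2][S@:1](C)=[O:6]>>CC(C)[C:8](C(C)C)=[S:2].C[S:1][OH:6]`: two isopropyl groups and H8 sit on C8, a methyl group and O6 sit on S1, and S2 links C8 to S1. As drawn, from left to right, this step is a syn elimination of a thiosulfinate over five centres, giving a thiocarbonyl compound and a sulfenic acid. The left side is a single molecule, `CC(C)[CH:8]([S:2][S@:1](C)=[O:6])C(C)C`, whose sulfur S1 is a stereocentre as drawn, with O6 attached by a double bond. The right side holds two molecules. One is the thiocarbonyl compound `CC(C)[C:8](=[S:2])C(C)C`, a carbon-sulfur double bond that carries the two isopropyl groups on its carbon. The other is the sulfenic acid `C[S:1][OH:6]`, in which O6 carries the former H8. One new bond stands on the product side, H8-O6. Two bonds of the left side are gone, H8-C8 and S2-S1. C8-S2 rises to a double bond. S1-O6 drops to a single bond. S1 is no stereocentre on the right side. At the transition state the reacting atoms form a ring of five atoms, with H8 placed between C8 and O6.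

The class is one in which one molecule becomes two; the geometries, the harmonic frequencies and the energies all come from one level, B3LYP-D3(BJ)/def2-SVP in the gas phase; for both reaction energies the reactant side's energy is taken off the product side's: a difference between the separate, relaxed molecules of the two sides; free energies are for ideal gases at 298.15 K, each species at 1 atm. The electronic reaction energy of this step, 12.2 kcal/mol, becomes -3.1 kcal/mol in free energy: the correction amounts to -15.3 kcal/mol. One molecule ends as two, so vibration has turned into free motion: the entropy term alone comes to -13.5 kcal/mol; the rest of the correction, -1.8 kcal/mol, is zero-point energy and thermal enthalpy. Class aside, over 8,144 computed steps in which one molecule becomes two, none larger than 24 non-hydrogen atoms, around a median of -15.1 kcal/mol, four in five of the corrections lie from -17.1 kcal/mol to -13.3 kcal/mol; for a similar step of a class not counted here: take 15.1 kcal/mol off its electronic reaction energy; margin 2.0 kcal/mol. The margin is too narrow for some kinds of splitting, though, which take off about 18 kcal/mol. -14.2 kcal/mol is the median correction of 83 counted steps of this one class; four in five of them lie from -15.4 kcal/mol to -13.5 kcal/mol; the step told here stands inside that range. With the class known, take 14.2 kcal/mol off a further step's electronic reaction energy to get the one in free energy, with a margin of 1.2 kcal/mol, as far as that range reaches from the median; the margins told here describe the correction's spread, not the reaction energy's accuracy. For this step the count of molecules alone leads to -2.9 kcal/mol, the calculation to -3.1 kcal/mol: a gap of 0.2 kcal/mol, inside the count's margin of 2.0 kcal/mol. With the class's median instead, 12.2 kcal/mol less 14.2 kcal/mol makes -2.0 kcal/mol, 1.1 kcal/mol away from the computed -3.1 kcal/mol, inside the class's margin of 1.2 kcal/mol; of the two the rule by the count of molecules lands nearer.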